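What can be read off before anything is computed? The reactant `CN(C)C(=O)[C:7]1=[CH:3][CH2:5][C:4](=O)[O:9][CH2:2]1` is a six-membered ring of C7, C3, C5, C4, O9 and C2. C7 carries the dimethylamide group and is doubly bonded to C3. C2 is a methylene carbon between C7 and the ring oxygen O9. C5 is a methylene carbon between C3 and C4, and C4 is the carbonyl carbon of the ring ester. The products are drawn as well: the diene `[CH2:5]=[CH:3][C:7](=[CH2:2])C(=O)N(C)C` and carbon dioxide, `O=[C:4]=[O:9]`. To reach them, C5-C4 breaks and C2-O9 breaks. C5-C3 rises to a double bond, C7-C2 rises to a double bond, O9-C4 rises to a double bond, and C3-C7 drops to a single bond.

What should such a step cost? The forecaster pictured a concerted retro-cycloaddition with six electrons moving around a cyclic array. It reasoned that a retro-cycloaddition breaking two single bonds would be intrinsically costly. And what of the energy of the two sides? The forecaster argued that the strong bonds of carbon dioxide would be the main payoff, and that the diene would gain conjugation. It concluded that the products should lie below the reactant in electronic energy.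

Any height needs a yardstick. Here the level is ωB97M-V/def2-TZVP//B3LYP-D3(BJ)/def2-SVP in the gas phase and the energies are given in electronic energy, unless something else is named; a barrier is counted from the reactant at its lowest located minimum. How high is the saddle point, then? The step has to pass a 44.7 kcal/mol barrier in electronic energy above the reactant at its lowest located minimum at ωB97M-V/def2-TZVP//B3LYP-D3(BJ)/def2-SVP in the gas phase. The blind forecast of 39.0 kcal/mol for the barrier in electronic energy above the reactant at its lowest located minimum at ωB97M-V/def2-TZVP//B3LYP-D3(BJ)/def2-SVP in the gas phase came out 5.7 kcal/mol too low.

Is a bare electronic energy the only quantity worth quoting? With zero-point energy included, the step shows a 42.2 kcal/mol barrier in electronic energy with zero-point energy above the reactant at its lowest located minimum at ωB97M-V/def2-TZVP//B3LYP-D3(BJ)/def2-SVP in the gas phase. The enthalpy of activation is the difference in heat content between the saddle point and the reactant, which adds thermal energy and a pressure-volume term to the electronic and zero-point energies. Counted that way, the step needs a 42.3 kcal/mol barrier in enthalpy above the reactant at its lowest located minimum at ωB97M-V/def2-TZVP//B3LYP-D3(BJ)/def2-SVP in the gas phase. Free energy is the next kind to ask about, and the harmonic treatment brings a 42.7 kcal/mol barrier in free energy (harmonic, 1 atm) above the reactant at its lowest located minimum at ωB97M-V/def2-TZVP//B3LYP-D3(BJ)/def2-SVP in the gas phase. Do the low modes need separate care? Their treatment after Grimme brings a 42.4 kcal/mol barrier in free energy (low modes after Grimme, 1 atm) above the reactant at its lowest located minimum at ωB97M-V/def2-TZVP//B3LYP-D3(BJ)/def2-SVP in the gas phase. The standard state is the next setting to check, and it brings a 42.4 kcal/mol barrier in free energy (low modes after Grimme, 1 M) above the reactant at its lowest located minimum at ωB97M-V/def2-TZVP//B3LYP-D3(BJ)/def2-SVP in the gas phase.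

One question is left: where do the two sides end up? For the whole step the calculation sets a 2.7 kcal/mol reaction energy in electronic energy between the separate, relaxed molecules of the two sides at ωB97M-V/def2-TZVP//B3LYP-D3(BJ)/def2-SVP in the gas phase. The blind forecast of -8.0 kcal/mol for the reaction energy in electronic energy between the separate, relaxed molecules of the two sides at ωB97M-V/def2-TZVP//B3LYP-D3(BJ)/def2-SVP in the gas phase came out 10.7 kcal/mol too low.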